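We begin with what the forecaster could see: the two reactants, the product and the bonds that change between them, and none of the calculation's numbers. So let us put the same thing on the board and stay with it for a moment. Here is the step as drawn: `C[C:9](=[O:4])[C:10](C1OCCO1)=[C:8]=[O:5].[CH:2]#[CH:3]>>C[c:9]1[o:4][cH:2][cH:3][c:8](=[O:5])[c:10]1C1OCCO1`.

The step drawn here, read from left to right, is a [4+2] cycloaddition of an alpha-oxoketene with an alkyne to a 4H-pyran-4-one.

Partner A is `C[C:9](=[O:4])[C:10](=[C:8]=[O:5])C1OCCO1`, which bears O4, O5, C8, C9 and C10, and partner B is `[CH:2]#[CH:3]`, which bears C2 and C3.

Reading the drawing from left to right, we see that two bonds form, O4-C2 and C8-C3. The methyl group stays on C9, the dioxolane ring stays on C10, and O5 stays on C8. The product carries a six-membered ring, closed by those two new bonds.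

What could one say from this alone? The forecaster reasoned that the ketene carbon C8 is strongly electrophilic, so its approach to C3 should lead the way. It judged that O4 is a weaker nucleophile toward an alkyne carbon, and that its bond to C2 would lag. The forecaster pictured a short contact for C8-C3 and a clearly longer one for O4-C2. The forecaster argued that acetylene is an unactivated partner, and that no strong donor-acceptor pairing would help the barrier. It reasoned that the alpha-oxoketene is a reactive partner, and that the strong driving force toward the pyranone would keep the transition state from being late. The forecaster concluded that the transition state would be central, and that a firm figure could be named for the barrier and for each forming bond.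

With that on the board, we turn to the calculation and start with the geometry. The saddle point carries a single imaginary frequency of 482i cm-1, and the path has a single stage. The optimised structure has O4-C2 measuring 2.16 Å at the transition state, and the forecast of 2.55 Å for O4-C2 came out 0.39 Å too long. On the carbon-carbon side we find C8-C3 measuring 2.07 Å, and the forecast of 2.05 Å for C8-C3 came out 0.02 Å too short, which counts as a hit. For scale, we write beside these O4-C2 measuring 1.35 Å at the product end of the path and C8-C3 measuring 1.47 Å.

Now let us ask about the energy. We fix the convention here: energies are given in electronic energy at ωB97M-V/def2-TZVP//B3LYP-D3(BJ)/def2-SVP in the gas phase, unless something else is named, and a barrier is counted from the separated molecules. For the two ends of the step we have a -58.0 kcal/mol reaction energy in electronic energy between the separate, relaxed molecules of the two sides at ωB97M-V/def2-TZVP//B3LYP-D3(BJ)/def2-SVP in the gas phase. How high is the climb between them? The calculation gives a barrier of 23.7 kcal/mol in electronic energy above the separated molecules at ωB97M-V/def2-TZVP//B3LYP-D3(BJ)/def2-SVP in the gas phase, and the blind forecast of 27.0 kcal/mol for the barrier in electronic energy above the separated molecules at ωB97M-V/def2-TZVP//B3LYP-D3(BJ)/def2-SVP in the gas phase came out 3.3 kcal/mol too high.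

Next come the frontier orbitals, with the HOMO of partner B at -8.0 eV at B3LYP-D3(BJ)/def2-SVP and the LUMO of partner A at -1.4 eV at B3LYP-D3(BJ)/def2-SVP. The gap from the HOMO of partner B to the LUMO of partner A at B3LYP-D3(BJ)/def2-SVP, 6.6 eV, is smaller than the gap from the HOMO of partner A to the LUMO of partner B at B3LYP-D3(BJ)/def2-SVP, 7.8 eV.

That leaves the look of the transition state, and for this we need one more convention: bond orders are Wiberg bond orders in the IAO basis and charges are IAO charges, at B3LYP-D3(BJ)/def2-SVP. The two new bonds stand at O4-C2 with a bond order of 0.20 at the transition state and C8-C3 with a bond order of 0.34. The four-atom unit of partner A shows C9-C10 with a bond order of 1.20, O4-C9 with a bond order of 1.61 and C10-C8 with a bond order of 1.40. The alkyne of partner B shows C2-C3 with a bond order of 2.54. How far have the new bonds come? O4-C2 has covered 18% of the way to its product bond order, and C8-C3 has covered 31% of the way to its product bond order. The two forming bonds have made 24% of their change in bond order on average. The blind forecast that the transition state would be central does not hold: the saddle point is early.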